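The forecaster had only the drawn structures, the list of bonds that change, and the method to be used. It had no geometry, no energy and no bond order. The starting material is `Oc1[cH:6][cH:9][n:4][nH:2]1`, a five-membered ring with two neighbouring nitrogens, N2 and N4, and a hydroxyl group on the carbon between N2 and C6. With labels the step reads `Oc1[cH:6][cH:9][n:4][nH:2]1>>OC1=[C+:6][CH2:9][N-:4][NH:2]1`. H6 sits on C6 at the start. In the product it sits on the neighbouring ring carbon C9, so C6-H6 breaks and C9-H6 forms. C9 then carries two hydrogens, C6 is drawn with a positive formal charge and N4 with a negative one. The three reacting atoms, C6, H6 and C9, make a three-membered ring at the transition state.

From this the forecaster reasoned that a tetrahedral C9 would interrupt the cyclic conjugation of the ring. It reasoned that the product would also carry separated charges with no medium around it to help. The product should therefore lie high above the starting material. The forecaster thought that the hydroxyl group and N2 could feed some electron density toward C6, but it expected that help to fall short of the cost. It argued that a hydrogen bridging two bonded carbons would need both of its partial bonds stretched at once, and it held that shifts of this kind should be costly in their own right. On those grounds it expected a very high barrier and a transition state that would look like the product. For the geometry it guessed that H6 would stand roughly midway between the two carbons, and it expected H6 to lean slightly toward C9.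

Now the calculation, geometry to begin with. The hydrogen starts from C6-H6 at 1.09 Å at the reactant end of the path. The saddle point has lengths of 1.16 Å for C9-H6 and 1.64 Å for C6-H6 at the transition state, and the new bond settles to C9-H6 at 1.11 Å at the product end of the path. For what follows, bond orders are Wiberg bond orders in the IAO basis and charges are IAO charges, at B3LYP-D3(BJ)/def2-SVP. By that count the calculation gives C9-H6 with a bond order of 0.70 at the transition state and C6-H6 with a bond order of 0.18. As to how far the transfer has gone, on average the two forming and breaking bonds stand at 80% of their change in bond order. Between the two bonds to hydrogen, C6-H6 and C9-H6 are about equally far along at the transition state, and along the path the bonds change in one stage. The rest of the ring takes part as well: the calculation gives C9-N4 with a bond order of 1.16 at the transition state and N4-N2 with a bond order of 1.36. The migrating hydrogen goes from H6 with a charge of 0.14 e at the reactant end of the path to H6 with a charge of 0.25 e at the transition state.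

What does the climb cost? A word on conventions is needed here: energies are given in electronic energy at ωB97M-V/def2-TZVP//B3LYP-D3(BJ)/def2-SVP in the gas phase, unless something else is named, and a barrier is counted from the minimum at the reactant end of the path. The calculation gives a barrier of 81.8 kcal/mol in electronic energy above the minimum at the reactant end of the path at ωB97M-V/def2-TZVP//B3LYP-D3(BJ)/def2-SVP in the gas phase. The other end of the path is described by a reaction energy of 78.6 kcal/mol in electronic energy between the minima at the two ends of the path at ωB97M-V/def2-TZVP//B3LYP-D3(BJ)/def2-SVP in the gas phase. Other functionals were tried on the same structure, and on this one geometry the barrier in electronic energy above the minimum at the reactant end of the path in the gas phase comes to 82.9 kcal/mol at B3LYP-D3(BJ)/def2-SVP, 83.6 kcal/mol at M06-2X/def2-TZVP and 81.8 kcal/mol at ωB97M-V/def2-TZVP.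

That leaves the guesses, one at a time. On the energy, the blind forecast of 88.0 kcal/mol for the barrier in electronic energy above the minimum at the reactant end of the path at ωB97M-V/def2-TZVP//B3LYP-D3(BJ)/def2-SVP in the gas phase came out 6.2 kcal/mol too high. On where the saddle point lies along the path, the blind forecast that the transition state would be late holds: the transition state is late. On the bond that forms, the blind forecast of 1.30 Å for C9-H6 at the transition state came out 0.14 Å too long, which counts as a hit. On the bond that breaks, the forecast of 1.38 Å for C6-H6 came out 0.26 Å too short.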